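On the left of the arrow stand formaldehyde, a methylene carbon doubly bonded to oxygen, and an amino diol whose substituted carbon carries an amino group, two hydroxyl groups and an ethyl chain: `[O:4]=[CH2:9].C[CH2:7][C:2](N)(O)[OH:3]>>N[C:2](O)=[O:3].C[CH2:7][CH2:9][OH:4]`. The steps of one class all share one pattern of changing bonds between the same elements; in this step a carbon-carbon bond forms, a hydrogen-oxygen bond forms, a carbon-carbon bond breaks, a hydrogen-oxygen bond breaks, a carbon-oxygen single bond becomes a double bond and a carbon-oxygen double bond becomes a single bond; the members are steps that start from two molecules, taken from a public data set and computed anew. Membership goes by the changing bonds and by which of them share an atom, not by what else the molecules bear; the largest member has 10 non-hydrogen atoms. The formaldehyde carbon C9 bears two hydrogens and the oxygen O4. C2 holds four single bonds: to C7, to O3, to the amino nitrogen and to the other hydroxyl oxygen, which carries no label. O3 is a hydroxyl oxygen with the hydrogen H3 on it. C7 is the methylene of the ethyl chain, bonded to C2 and to a methyl group. C7-C2 breaks and C9-C7 forms, so the ethyl chain passes from C2 to C9. H3-O3 breaks and O4-H3 forms, so the hydrogen passes from O3 to O4. C2-O3 rises to a double bond, and C9-O4 drops to a single bond. At the saddle point C7, C2, O3, H3, O4 and C9 make up a ring of six atoms. New in the products are the carbonyl at C2, which gives carbamic acid with its amino and hydroxyl groups on that carbon, and the unbranched alcohol propanol, whose chain ends at C9 in the hydroxyl group O4-H3. Both barriers are electronic energies in the gas phase, counted from the separated molecules, on geometries from B3LYP-D3(BJ)/def2-SVP. This step's barrier reads 46.7 kcal/mol at B3LYP/def2-SVP and 41.0 kcal/mol at B3LYP-D3(BJ)/def2-SVP, a move by -5.7 kcal/mol. Over 119 steps of the class, computed alike, that change has a median of -6.4 kcal/mol; its middle eight tenths run from -8.1 kcal/mol to -5.0 kcal/mol: this step lies inside that span. What carries over to a next step computed alike is the barrier at B3LYP/def2-SVP plus the class's median, with an allowance of 1.7 kcal/mol, as an estimate of the barrier at B3LYP-D3(BJ)/def2-SVP: the sum lay that near in eight of ten or more of the steps counted. If nothing is added, this step's barrier at B3LYP/def2-SVP is 5.7 kcal/mol off the one at B3LYP-D3(BJ)/def2-SVP; the class's median added gives a sum of 40.3 kcal/mol, 0.7 kcal/mol away: within the allowance. The 119 steps counted include this step. On the same geometries the more reliable ωB97M-V/def2-TZVP gives this step a barrier of 53.7 kcal/mol.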